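`[H]/[N:3]=[CH:4]/[CH:5]1C[C:8]1(N)[CH3:2]`

Let us put the bonds on the board. N3-H2 forms. C2-H2 breaks, and C8-C5 breaks. Alongside these, C8-C2 rises to a double bond, C4-C5 rises to a double bond, and N3-C4 drops to a single bond. That makes six changes in the same step, and we can read every one of them off the drawn structures.

The starting material is `[H]/[N:3]=[CH:4]/[CH:5]1C[C:8]1(N)[CH3:2]`. We see a three-membered carbon ring. C5 carries the imine arm, C4 doubly bonded to N3. The neighbouring ring carbon C8 carries an amino group and the methyl group C2, and H2 is one of the methyl hydrogens. The product is `N[C:8](C/[CH:5]=[CH:4]\[NH2:3])=[CH2:2]`: the small ring is gone, C8 and C2 are now an alkene end, C5 and C4 are an alkene in the middle of the chain, and N3 holds the former H2 as part of an amino group.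

Let us walk around the reacting atoms: N3, C4, C5, C8, C2, H2, and back to N3. At the saddle point these atoms form a ring of six.

The saddle point and the minima on both sides of it were optimised at B3LYP-D3(BJ)/def2-SVP in the gas phase, and the other levels are single points on those geometries. What do we want to know? How high is the barrier at the geometry's own level? What does each of the other levels give for it? How much does the number move when the level changes? We leave those open and go to the calculation.

A word on bookkeeping beforehand: what follows is electronic energy at B3LYP-D3(BJ)/def2-SVP in the gas phase wherever nothing else is named, with each barrier counted from the minimum at the reactant end of the path. For the climb to the saddle point the calculation gives a barrier of 19.5 kcal/mol in electronic energy above the minimum at the reactant end of the path at B3LYP-D3(BJ)/def2-SVP in the gas phase.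

Now the other levels, one functional after another. Next comes a barrier of 20.5 kcal/mol in electronic energy above the minimum at the reactant end of the path at B3LYP/def2-SVP//B3LYP-D3(BJ)/def2-SVP in the gas phase. Then the calculation gives a barrier of 28.4 kcal/mol in electronic energy above the minimum at the reactant end of the path at M06-2X/def2-TZVP//B3LYP-D3(BJ)/def2-SVP in the gas phase. The remaining one yields a barrier of 27.7 kcal/mol in electronic energy above the minimum at the reactant end of the path at ωB97M-V/def2-TZVP//B3LYP-D3(BJ)/def2-SVP in the gas phase.

The reaction energies get their own corner of the board. At the geometry's own level the calculation gives a reaction energy of -11.2 kcal/mol in electronic energy between the minima at the two ends of the path at B3LYP-D3(BJ)/def2-SVP in the gas phase. Beside it we write a reaction energy of -10.6 kcal/mol in electronic energy between the minima at the two ends of the path at B3LYP/def2-SVP//B3LYP-D3(BJ)/def2-SVP in the gas phase. Then we have a reaction energy of -8.4 kcal/mol in electronic energy between the minima at the two ends of the path at M06-2X/def2-TZVP//B3LYP-D3(BJ)/def2-SVP in the gas phase. The column closes with a reaction energy of -8.8 kcal/mol in electronic energy between the minima at the two ends of the path at ωB97M-V/def2-TZVP//B3LYP-D3(BJ)/def2-SVP in the gas phase.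

Now the shifts of the barrier, in the same order. Going from B3LYP-D3(BJ)/def2-SVP to B3LYP/def2-SVP//B3LYP-D3(BJ)/def2-SVP, in electronic energy in the gas phase, moves the barrier, counted from the minimum at the reactant end of the path, by 1.0 kcal/mol, which counts as about the same. Going from B3LYP-D3(BJ)/def2-SVP to M06-2X/def2-TZVP//B3LYP-D3(BJ)/def2-SVP, in electronic energy in the gas phase, raises the barrier, counted from the minimum at the reactant end of the path, by 8.9 kcal/mol. Going from B3LYP-D3(BJ)/def2-SVP to ωB97M-V/def2-TZVP//B3LYP-D3(BJ)/def2-SVP, in electronic energy in the gas phase, raises the barrier, counted from the minimum at the reactant end of the path, by 8.2 kcal/mol.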